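Acetyl member: `CC(C)/[CH:7]=[S+:5]/[O-:8].CC(=O)[C:4](C)=[CH2:6]>>CC(=O)[C@:4]1(C)[O:8][S:5][C@@H:7](C(C)C)[CH2:6]1`. Formyl member: `CC(C)/[CH:7]=[S+:5]/[O-:8].C[C:4](C=O)=[CH2:6]>>CC(C)[C@H:7]1[S:5][O:8][C@:4](C)(C=O)[CH2:6]1`. Taken from left to right as drawn, the one reaction is a 1,3-dipolar cycloaddition of a sulfine (a thiocarbonyl oxide) to an alkene and so is the other.

One swap separates the two: the acetyl member has an acetyl group on C4, and the formyl member has a formyl group there. Left-hand side, both members: two molecules. One is the sulfine, with an isopropyl group and a hydrogen on C7, C7 double-bonded to S5, and O8 on S5; S5 carries the formal positive charge and O8 the formal negative one. The other is the alkene: C6 is a methylene end, double-bonded to C4, and C4 bears a methyl group and the varied group. Right-hand side, both members: one molecule, a ring of five atoms in the sequence O8, S5, C7, C6, C4, with no formal charges. New bonds on that side: C7-C6 and O8-C4. C7-S5 drops to a single bond, and C6-C4 drops to a single bond. Note to self: the varied group stands directly on C4, an atom whose bonds change, on both sides. On the right-hand side, C4 is the ring carbon bonded to O8.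

The four numbers rest on the structures optimised in the gas phase; a reaction energy is, for both members, the difference between the separate, relaxed molecules of the two sides, left-hand side subtracted from right-hand side; neither the kind of energy nor the level changes: each number is an electronic reaction energy at B3LYP-D3(BJ)/def2-SVP; lower means further towards the negative; at 1.0 kcal/mol or less apart, two reaction energies are too close to call. In the gas phase the reaction energy of the acetyl member is -46.3 kcal/mol and that of the formyl member -43.3 kcal/mol; the two differ by 3.0 kcal/mol, with the acetyl member the lower. The acetyl member has a reaction energy of -44.0 kcal/mol in a conductor-like polarizable continuum model of toluene, the formyl member one of -41.0 kcal/mol; the acetyl member's reaction energy is the lower of the two, by 3.0 kcal/mol. On paper, the formyl member's reaction forwards and the acetyl member's backwards add up to an exchange, whose energy is the formyl member's reaction energy less the acetyl member's. The shifts from the gas phase to the conductor-like model of toluene are +2.3 kcal/mol (the acetyl member) and +2.3 kcal/mol (the formyl member); the difference is +3.0 kcal/mol both times: unchanged to the tenth. The count for this class covers 480 pairs built from 376 reactions: the median shift of a reaction energy is 1.8 kcal/mol in size, the median change of a difference 0.3 kcal/mol; eight in ten differences change by 0.5 kcal/mol or less; a lower member can be named in the gas phase in 374 pairs: in the conductor-like model of toluene the same member is lower in 364, the other in none, and the call is too close in 10; that count includes this pair. For a pair of the class that was not counted, estimate the difference in the conductor-like model of toluene by the one in the gas phase; eight times out of ten the two lie within 0.5 kcal/mol; in 364 of the 374 ranked pairs the lower member stays the same; single reaction energies are shifted at least twice as much, 1.8 kcal/mol against 0.3 kcal/mol in the median; whether the continuum model is right in itself, these counts do not say. In this pair the difference is the same to the tenth at both settings, within the rule's 0.5 kcal/mol; and the acetyl member keeps the lower reaction energy from the gas phase to the conductor-like model of toluene.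

How often such an estimate holds was counted on some computed cases of the class; for further cases it may hold less often.

The def2-SVP basis is too small for the bonds of oxidised sulfur. The gas-phase reaction energies are better taken from ωB97M-V/def2-TZVP, which on the same geometries gives -38.1 kcal/mol for the acetyl member and -35.5 kcal/mol for the formyl member.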